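Which bonds have to be made and broken in this step, `c1cc([C@@H:8]2[CH:3]=[CH:1][CH2:5][N:6]=[N:7]2)ccn1>>c1cc(/[CH:8]=[CH:3]/[CH:1]=[CH2:5])ccn1.[N:7]#[N:6]`?

C8-N7 and C5-N6 are the two bonds that break, and no bond forms between atoms that were apart in the reactant; C8-C3, C1-C5, N6-N7 and C3-C1 are bonds of the ring that change their order. The step drawn here, read from left to right, is a retro-Diels-Alder loss of dinitrogen from a 3,6-dihydropyridazine to a diene.

Let us read the reactant from its labelled drawing, `c1cc([C@@H:8]2[CH:3]=[CH:1][CH2:5][N:6]=[N:7]2)ccn1`. It holds a ring of six atoms, C8, C3, C1, C5, N6 and N7, and the ring closes through the bond between N7 and C8. The ring has two double bonds, C3-C1 between two carbons and N6-N7 between the two nitrogens. Neither nitrogen bears a hydrogen or a substituent: N7 is singly bonded to C8, and N6 is singly bonded to C5. C5 is a methylene carbon with two hydrogens. C3 and C1 bear one hydrogen each. C8 is the stereocentre of the ring, and it bears one hydrogen and a pyridine ring, attached through the carbon opposite the pyridine nitrogen. That pyridine ring stands on C8 on both sides of the reaction, and none of its bonds is on the list of changes.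

Now take the changes in turn. C8-N7 breaks and C5-N6 breaks, and the ring is open. N6-N7 rises to a triple bond, which gives dinitrogen, `N#N`. C8-C3 rises to a double bond, C1-C5 rises to a double bond, and C3-C1 drops to a single bond. The carbon product is `[CH2:5]=[CH:1]/[CH:3]=[CH:8]/c1ccncc1`, an open chain of four carbons with a methylene end at C5; C8 now bears its hydrogen and the pyridine ring on a double bond drawn trans, and it is a stereocentre no longer.

Both barriers count from the reactant at its lowest located minimum, at B3LYP-D3(BJ)/def2-SVP, with geometries and harmonic frequencies of that level, as an ideal gas at 298.15 K and 1 atm; in this class one molecule passes through the saddle point. A Gibbs free energy of activation adds to the electronic barrier the changes in zero-point energy, thermal enthalpy and, times minus the temperature, entropy. The barrier goes from 5.9 kcal/mol in electronic energy to 4.8 kcal/mol in free energy: by -1.1 kcal/mol. 337 reactions counted for the class: a median correction of -1.9 kcal/mol, four in five between -2.3 kcal/mol and -1.3 kcal/mol; here it lies over that range. What to try on a further reaction of the class: take off 1.9 kcal/mol, allow a margin of 0.6 kcal/mol; at least four cases in five stayed inside that. For this reaction the median correction gives 4.0 kcal/mol, the computed barrier 4.8 kcal/mol: a gap of 0.8 kcal/mol, outside the margin.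

How often such an estimate holds was counted on some computed cases of the class; for further cases it may hold less often.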